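`CC(C)[C:1](=[O:8])[SiH3:6]`

Two bonds are at stake here, Si6-C1 and Si6-O8, and you can read both off the reaction as drawn: `CC(C)[C:1](=[O:8])[SiH3:6]>>CC(C)[C:1][O:8][SiH3:6]`. Si6-C1 breaks and Si6-O8 forms. C1-O8 drops to a single bond. The silyl group, with its three hydrogens, moves from C1 to O8, and C1 is left with two bonds, one to the isopropyl carbon and one to O8.

The step drawn here, read from left to right, is a 1,2-shift of silicon from carbon to oxygen in an acylsilane.

What do you want to know about this step? How high is its barrier? And when somebody quotes you "the barrier", which number is meant: which kind of energy, counted from which starting point? Keep those questions open while we build the answer term by term.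

We begin with the bare electronic energy, and here is our convention: what follows is electronic energy at ωB97M-V/def2-TZVP on geometries from B3LYP-D3(BJ)/def2-SVP in the gas phase wherever nothing else is named, with each barrier counted from the reactant at its lowest located minimum. How high is the saddle point on that scale? The calculation gives a barrier in electronic energy above the reactant at its lowest located minimum at ωB97M-V/def2-TZVP//B3LYP-D3(BJ)/def2-SVP in the gas phase that comes to 30.2 kcal/mol.

What happens once you include the zero-point vibrations? You arrive at a barrier in electronic energy with zero-point energy above the reactant at its lowest located minimum at ωB97M-V/def2-TZVP//B3LYP-D3(BJ)/def2-SVP in the gas phase that comes to 29.6 kcal/mol. Going from electronic energy to electronic energy with zero-point energy at B3LYP-D3(BJ)/def2-SVP in the gas phase moves the barrier, counted from the reactant at its lowest located minimum, by 0.6 kcal/mol, which counts as about the same. Now take the next term, the enthalpy. Here the calculation has a barrier in enthalpy above the reactant at its lowest located minimum at ωB97M-V/def2-TZVP//B3LYP-D3(BJ)/def2-SVP in the gas phase that comes to 29.2 kcal/mol.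

Then comes the quantity you will meet in any discussion of rates. It is the gap between the transition state and the starting point of the count, taken at fixed temperature and pressure, and it is what enters the rate of a step. In the harmonic treatment you get a barrier in free energy (harmonic, 1 atm) above the reactant at its lowest located minimum at ωB97M-V/def2-TZVP//B3LYP-D3(BJ)/def2-SVP in the gas phase that comes to 30.1 kcal/mol. Going from electronic energy to free energy (harmonic, 1 atm) at B3LYP-D3(BJ)/def2-SVP in the gas phase moves the barrier, counted from the reactant at its lowest located minimum, by 0.1 kcal/mol, which counts as about the same.

What about the low modes? Change their treatment and you arrive at a barrier in free energy (low modes after Grimme, 1 atm) above the reactant at its lowest located minimum at ωB97M-V/def2-TZVP//B3LYP-D3(BJ)/def2-SVP in the gas phase that comes to 30.0 kcal/mol. Going from electronic energy to free energy (low modes after Grimme, 1 atm) at B3LYP-D3(BJ)/def2-SVP in the gas phase moves the barrier, counted from the reactant at its lowest located minimum, by 0.2 kcal/mol, which counts as about the same.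

And the standard state? Change it in the harmonic treatment and you find a barrier in free energy (harmonic, 1 M) above the reactant at its lowest located minimum at ωB97M-V/def2-TZVP//B3LYP-D3(BJ)/def2-SVP in the gas phase that comes to 30.1 kcal/mol. With the low modes treated as before, the calculation has a barrier in free energy (low modes after Grimme, 1 M) above the reactant at its lowest located minimum at ωB97M-V/def2-TZVP//B3LYP-D3(BJ)/def2-SVP in the gas phase that comes to 30.0 kcal/mol.

Now, from where do we count? The drawing has one molecule on the left, so there are no two partners to bring together. The path itself, though, begins at a minimum at its reactant end, and that minimum is a starting point of its own. Counted from there, the calculation has a barrier in electronic energy above the minimum at the reactant end of the path at ωB97M-V/def2-TZVP//B3LYP-D3(BJ)/def2-SVP in the gas phase that comes to 30.2 kcal/mol.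

Where does the step lead?

The step has a reaction energy in electronic energy between the minima at the two ends of the path at ωB97M-V/def2-TZVP//B3LYP-D3(BJ)/def2-SVP in the gas phase that comes to 28.8 kcal/mol.

It also has a reaction energy in electronic energy between the minima at the two ends of the path at B3LYP-D3(BJ)/def2-SVP in the gas phase that comes to 35.5 kcal/mol.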